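A: Look at the groups in `F/[CH:8]=[CH:2]/[CH2:5][O:7][C:6](C(Cl)(Cl)Cl)=[NH:3]>>F[C@@H:8]([NH:3][C:6](C(Cl)(Cl)Cl)=[O:7])[CH:2]=[CH2:5]`: a fluorine sits on C8, a trichloromethyl group sits on C6 beside N3 and O7, and C5 is a methylene end bonded to O7 and C2.

B: What is the step?

A: As drawn, from left to right, this step is a [3,3]-sigmatropic rearrangement of an allylic imidate to an amide (the Overman type).

B: Which bonds change?

A: N3-C8 forms and O7-C5 breaks. C6-O7 rises to a double bond and N3-C6 drops to a single bond, while C5-C2 rises to a double bond and C2-C8 drops to a single bond. The six atoms N3, C6, O7, C5, C2 and C8 form the ring of the saddle point, a chair.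

B: What would one expect from the structures alone?

A: The forecaster reasoned that the change from imidate to amide should set the energy balance, with a much stronger carbonyl bond in the amide. It expected a smaller offset from the new terminal vinyl group. It thought that fluorine and nitrogen on C8 should give the product a mild gain. The forecaster concluded that the reaction should release a clear amount of energy.

B: And the barrier?

A: The forecaster assumed a typical barrier for the parent allylic imidates. It argued that the fluorine on C8 should raise that slightly because it would make that alkene end less nucleophilic toward the incoming nitrogen, but it mistook the roles: the nitrogen is the nucleophilic partner and C8 the electrophilic one. It also reasoned that partial positive charge next to the fluorine should be disfavoured.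

B: Then fix the terms of the count.

A: Unless something else is named, an energy here is an electronic energy at ωB97M-V/def2-TZVP on geometries from B3LYP-D3(BJ)/def2-SVP in the gas phase and a barrier is counted from the reactant at its lowest located minimum.

B: How high is the saddle point?

A: The calculation gives a barrier of 34.4 kcal/mol above the reactant at its lowest located minimum, in electronic energy at ωB97M-V/def2-TZVP//B3LYP-D3(BJ)/def2-SVP in the gas phase. The blind forecast of 29.0 kcal/mol for the barrier in electronic energy above the reactant at its lowest located minimum at ωB97M-V/def2-TZVP//B3LYP-D3(BJ)/def2-SVP in the gas phase lies 5.4 kcal/mol under the calculated value.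

B: Can the count start elsewhere?

A: The minimum at the reactant end of the path is a starting point of its own, and from it the path has a barrier of 34.4 kcal/mol above the minimum at the reactant end of the path, in electronic energy at ωB97M-V/def2-TZVP//B3LYP-D3(BJ)/def2-SVP in the gas phase.

B: What happens on the same structures at other levels?

A: Level after level on the same structures (the saddle point and the minima on both sides, from B3LYP-D3(BJ)/def2-SVP), the barrier in electronic energy above the reactant at its lowest located minimum in the gas phase reads 28.9 kcal/mol at B3LYP-D3(BJ)/def2-SVP, 28.2 kcal/mol at B3LYP-D3(BJ)/6-31G(d), 35.7 kcal/mol at M06-2X/6-311+G(d,p), 32.1 kcal/mol at PBE0-D3(BJ)/def2-SVP and 34.4 kcal/mol at ωB97M-V/def2-TZVP.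

B: How far does each move from the geometry's own level?

A: To begin with, from B3LYP-D3(BJ)/def2-SVP to B3LYP-D3(BJ)/6-31G(d)//B3LYP-D3(BJ)/def2-SVP the barrier, counted from the reactant at its lowest located minimum, moves by 0.7 kcal/mol: the two values count as about the same; both barriers are in electronic energy in the gas phase.

B: The next?

A: From B3LYP-D3(BJ)/def2-SVP to M06-2X/6-311+G(d,p)//B3LYP-D3(BJ)/def2-SVP the barrier, counted from the reactant at its lowest located minimum, rises by 6.8 kcal/mol; both barriers are in electronic energy in the gas phase.

B: And the remaining one?

A: From B3LYP-D3(BJ)/def2-SVP to PBE0-D3(BJ)/def2-SVP//B3LYP-D3(BJ)/def2-SVP the barrier, counted from the reactant at its lowest located minimum, rises by 3.2 kcal/mol; both barriers are in electronic energy in the gas phase.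

B: Where does the step lead?

A: It leads to a reaction energy that comes to -17.5 kcal/mol between the minima at the two ends of the path, in electronic energy at ωB97M-V/def2-TZVP//B3LYP-D3(BJ)/def2-SVP in the gas phase.

B: On the geometry's own level?

A: That level has a reaction energy that comes to -18.7 kcal/mol between the minima at the two ends of the path, in electronic energy at B3LYP-D3(BJ)/def2-SVP in the gas phase.

B: And between the lowest minima?

A: The calculation finds a reaction energy that comes to -20.3 kcal/mol between the reactant and the product, each at its lowest located minimum, in electronic energy at ωB97M-V/def2-TZVP//B3LYP-D3(BJ)/def2-SVP in the gas phase. The blind forecast of -18.0 kcal/mol for the reaction energy in electronic energy between the reactant and the product, each at its lowest located minimum at ωB97M-V/def2-TZVP//B3LYP-D3(BJ)/def2-SVP in the gas phase lies 2.3 kcal/mol over the calculated value.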